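Read as drawn, the diene `F[C:4]([CH:8]=[CH2:1])=[CH2:7]` carries a fluorine on the inner carbon C4, next to the methylene end C7, while the other methylene end, C1, sits beside the unsubstituted C8. In the five-membered ring of `O=C1CC[CH:5]=[C:3]1Br` the double bond joins C5, which bears a hydrogen, and C3, which bears the bromine and is attached to the carbonyl carbon. The two ends of each partner are unlike, so the addition can join them in two ways. In the meta pairing C1-C5 and C7-C3 are the new bonds; in the para pairing the new bonds are C1-C3 and C7-C5. Each pairing exists in an endo and an exo form, which gives four paths, and in each the reacting atoms form a ring of six atoms at the transition state. The endo meta path leads to `O=C1CC[C@H]2CC=C(F)C[C@@]12Br`, the exo meta path to `O=C1CC[C@@H]2CC=C(F)C[C@]12Br`, the exo para path to `O=C1CC[C@@H]2CC(F)=CC[C@]12Br` and the endo para path to `O=C1CC[C@H]2CC(F)=CC[C@@]12Br`. Within each pairing the endo and exo products are drawn as mirror images, but the hand is arbitrary: each path gives both enantiomers.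

The forecaster reasoned that the fluorine would feed lone-pair density into the diene and would enlarge the orbital weight at C7 relative to C1. It reasoned that C5 should be the most electrophilic site of the enone, so that the para pairing should give the better match. The forecaster thought that fluorine would be a feeble donor, so that the gap between the pairings should be small. On the orientation, the forecaster argued that the endo approach should profit from the carbonyl group and that the exo approach should suffer from the bromine. The forecaster expected that this preference would count at least as much as the choice of pairing.

Before any energy is quoted, the convention: energies are given in electronic energy at ωB97M-V/def2-TZVP//B3LYP-D3(BJ)/def2-SVP in the gas phase, unless something else is named, and a barrier is counted from the separated molecules. As to the order of the four barriers, the blind forecast that the barriers would rise in the order the endo para path, the endo meta path, the exo para path and the exo meta path holds as far as the calculation tells them apart: in rising order of the barrier in electronic energy above the separated molecules at ωB97M-V/def2-TZVP//B3LYP-D3(BJ)/def2-SVP in the gas phase: the endo para path, 19.6 kcal/mol; the endo meta path, 20.8 kcal/mol; the exo para path, 22.5 kcal/mol, and the exo meta path, 23.4 kcal/mol, about the same.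

The geometries of the saddle points can be taken path by path. The endo meta structure has 2.02 Å for C1-C5 and 2.51 Å for C7-C3 at the transition state of the endo meta path. The exo meta structure shows 2.08 Å for C1-C5 and 2.43 Å for C7-C3 at the transition state of the exo meta path. For the exo para structure the optimisation yields 2.46 Å for C1-C3 and 2.08 Å for C7-C5 at the transition state of the exo para path, and for the endo para structure 2.55 Å for C1-C3 and 2.02 Å for C7-C5 at the transition state of the endo para path.

How far have these bonds come? Here bond orders are Wiberg bond orders in the IAO basis, at B3LYP-D3(BJ)/def2-SVP. On the endo meta path, C1-C5 has made 49% of its change in bond order at the transition state of the endo meta path, while C7-C3 has made 24% of its change in bond order. On the endo para path, C7-C5 has made 50% of its change in bond order at the transition state of the endo para path, and C1-C3 has made 22% of its change in bond order. The exo structures give the same kind of answer: at the transition state of the exo meta path, C7-C3 is less advanced than C1-C5, and at the transition state of the exo para path, C1-C3 is less advanced than C7-C5. On the position along the path, the transition state is early in all four paths.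

The reaction energies can be set side by side as well: in rising order of the reaction energy in electronic energy between the separate, relaxed molecules of the two sides at ωB97M-V/def2-TZVP//B3LYP-D3(BJ)/def2-SVP in the gas phase: the endo para path, -44.2 kcal/mol, and the exo para path, -44.2 kcal/mol, and the endo meta path, -44.0 kcal/mol, and the exo meta path, -44.0 kcal/mol, about the same.

What remains is the comparison of the two endo paths. In the calculation, the barrier in electronic energy above the separated molecules at ωB97M-V/def2-TZVP//B3LYP-D3(BJ)/def2-SVP in the gas phase of the endo para path lies 1.2 kcal/mol below that of the endo meta path. On that evidence, which is a computed gap between barriers and nothing beyond it, the endo para path is favoured over the endo meta path, of the paths computed.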